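`CCOc1cc[n:9]cc1.C1CC1[CH2:4][Br:3]`

N9-C4 and C4-Br3 are the two bonds I have to deal with in `CCOc1cc[n:9]cc1.C1CC1[CH2:4][Br:3]>>CCOc1cc[n+:9]([CH2:4]C2CC2)cc1.[Br-:3]`. N9-C4 forms. C4-Br3 breaks. Ring nitrogen N9 ends with a formal positive charge, and bromine ends as bromide. The step drawn here, read from left to right, is a Menshutkin-type alkylation of an azine at nitrogen by an alkyl halide. I take the saddle point of this step. How high is it? Which kind of energy do I quote? From which starting point do I count? I settle the convention now. Energies are given in electronic energy at ωB97M-V/def2-TZVP//B3LYP-D3(BJ)/ma-def2-SVP (with p functions on hydrogen) in a conductor-like polarizable continuum model of acetonitrile, unless something else is named, and a barrier is counted from the separated molecules; the geometries were optimised in that medium too.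

I start from the bare electronic energy. For this step the calculation finds a 15.2 kcal/mol barrier in electronic energy above the separated molecules at ωB97M-V/def2-TZVP//B3LYP-D3(BJ)/ma-def2-SVP (with p functions on hydrogen) in a conductor-like polarizable continuum model of acetonitrile. Now I add the zero-point energy. The saddle point then carries a 15.3 kcal/mol barrier in electronic energy with zero-point energy above the separated molecules at ωB97M-V/def2-TZVP//B3LYP-D3(BJ)/ma-def2-SVP (with p functions on hydrogen) in a conductor-like polarizable continuum model of acetonitrile. The enthalpy of activation is the heat taken up in going from the reactants to the saddle point at constant pressure. On that count I write down a 15.7 kcal/mol barrier in enthalpy above the separated molecules at ωB97M-V/def2-TZVP//B3LYP-D3(BJ)/ma-def2-SVP (with p functions on hydrogen) in a conductor-like polarizable continuum model of acetonitrile.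

I take free energy now. The harmonic treatment yields a 25.6 kcal/mol barrier in free energy (harmonic, 1 atm) above the separated molecules at ωB97M-V/def2-TZVP//B3LYP-D3(BJ)/ma-def2-SVP (with p functions on hydrogen) in a conductor-like polarizable continuum model of acetonitrile. Now the low modes get their own treatment. With that treatment I reach a 27.7 kcal/mol barrier in free energy (low modes after Grimme, 1 atm) above the separated molecules at ωB97M-V/def2-TZVP//B3LYP-D3(BJ)/ma-def2-SVP (with p functions on hydrogen) in a conductor-like polarizable continuum model of acetonitrile. One setting remains: the standard state. For the harmonic free energy I write a 23.7 kcal/mol barrier in free energy (harmonic, 1 M) above the separated molecules at ωB97M-V/def2-TZVP//B3LYP-D3(BJ)/ma-def2-SVP (with p functions on hydrogen) in a conductor-like polarizable continuum model of acetonitrile. For the free energy with low modes treated I write a 25.8 kcal/mol barrier in free energy (low modes after Grimme, 1 M) above the separated molecules at ωB97M-V/def2-TZVP//B3LYP-D3(BJ)/ma-def2-SVP (with p functions on hydrogen) in a conductor-like polarizable continuum model of acetonitrile.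

All of that is counted from the separated molecules. Where else can I count from? The two partners also form a complex at the reactant end of the path. Its minimum is a zero of its own. The saddle point now stands at an 18.0 kcal/mol barrier in electronic energy above the complex of the two partners at ωB97M-V/def2-TZVP//B3LYP-D3(BJ)/ma-def2-SVP (with p functions on hydrogen) in a conductor-like polarizable continuum model of acetonitrile. On the free-energy side I note an 18.3 kcal/mol barrier in free energy (low modes after Grimme, 1 M) above the complex of the two partners at ωB97M-V/def2-TZVP//B3LYP-D3(BJ)/ma-def2-SVP (with p functions on hydrogen) in a conductor-like polarizable continuum model of acetonitrile. How far apart do the two zeros lie? Counted from the complex of the two partners the barrier in electronic energy at B3LYP-D3(BJ)/ma-def2-SVP (with p functions on hydrogen) in a conductor-like polarizable continuum model of acetonitrile is 4.0 kcal/mol higher than counted from the separated molecules. One caution: in a basis of this size each partner borrows the other's basis functions once the two are close, which lowers the complex and the transition state by a few kcal/mol against the separated molecules (basis-set superposition).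

Where does the step lead? The step has a reaction energy of -21.6 kcal/mol in electronic energy between the minima at the two ends of the path at ωB97M-V/def2-TZVP//B3LYP-D3(BJ)/ma-def2-SVP (with p functions on hydrogen) in a conductor-like polarizable continuum model of acetonitrile. The calculation adds a reaction energy of -24.4 kcal/mol in electronic energy between the minima at the two ends of the path at B3LYP-D3(BJ)/ma-def2-SVP (with p functions on hydrogen) in a conductor-like polarizable continuum model of acetonitrile.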